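Where along its path does the saddle point of this step lie, and does the step go with its class?

In `O=c1o[cH:6][cH:1][cH:3][cH:2]1`, a six-membered ring with one ring oxygen and one ring carbonyl group, C2 stands directly beside the carbonyl carbon and C6 directly beside the ring oxygen. C3 and C1 lie between them, and each of these four ring carbons carries one hydrogen. In `CC(=O)/[CH:9]=[CH:7]/N(C)C`, C9 bears an acetyl group and C7 a dimethylamino group, attached through its nitrogen, and each of the two alkene carbons carries one hydrogen. The product is `CC(=O)[C@@H:9]1[C@H:2]2C(=O)O[C@H:6]([CH:1]=[CH:3]2)[C@H:7]1N(C)C`.

As drawn, from left to right, this step is a Diels-Alder reaction of a 2-pyrone with an alkene.

The account of the step starts from the drawn bonds. The ring has double bonds at C2-C3 and C1-C6 with the single bond C3-C1 between them, and the open-chain partner has its double bond at C9-C7. Two bonds form: C2-C9 and C6-C7. The labels give the pairing: the ring carbon beside the carbonyl carbon joins the carbon that bears the acetyl group, and the ring carbon beside the ring oxygen joins the carbon that bears the dimethylamino group. C9-C7 drops to a single bond. C2-C3 and C1-C6 each drop to a single bond, and C3-C1 rises to a double bond.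

The ring oxygen stays bonded to C6 and to the carbonyl carbon, and the lactone unit passes into the product whole. The acetyl group stays on C9 and the dimethylamino group on C7, and these two carbons are neighbours in a new six-membered ring made of C2, C3, C1, C6, C7 and C9. In the product, C2 and C6 are bridgehead carbons linked by three bridges of two atoms each: the carbonyl carbon with the ring oxygen, C3 with C1, and C9 with C7. C1 and C3 keep one hydrogen each and take on no new group. The product is drawn with a defined configuration at C2, C6, C7 and C9. At the saddle point the shape is s-cis: the carbonyl group on C9, which takes no part in the bond changes, has its oxygen on the same side of its bond to C9 as the double bond C9-C7.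

Energies are electronic, at B3LYP-D3(BJ)/def2-SVP in the gas phase, counted from the complex of the two partners; how far a bond has come means the share made of its change in Wiberg bond order between the path's two ends. 34.2 kcal/mol is the barrier, +3.4 kcal/mol the reaction energy. The saddle point has C2-C9 at 2.08 Å (bond order 0.48) and C6-C7 at 2.11 Å (bond order 0.44). At the saddle point the two forming bonds have come 49% of their way on the mean; its class, 181 steps computed alike, has a median of 40%, with eight of ten from 37% to 43%: this step lies over the upper end of that span. Up to a reaction energy of -14.4 kcal/mol, their median, these steps make up the more downhill half, with saddle points at a median of 40%; the other half at 41%: within a point of each other: in this class the two halves do not part; this step is of the less downhill half. Its class beside two others computed alike, in the order of their median reaction energies; each gives that median and the median of how far the bonds have come at the saddle points: a 1,3-dipolar cycloaddition of a nitrile ylide to an imine, 35 steps: -56.2 kcal/mol, 26%; this step's class, 181 steps: -14.4 kcal/mol, 40%; a [1,7]-sigmatropic hydrogen shift, 381 steps: -0.7 kcal/mol, 50%. On a next step of this step's class allow for 3 points to either side of the class's median: eight of ten or more of its steps lie within that. B3LYP-D3(BJ)/def2-SVP puts this step's reaction energy too high: on the same geometries ωB97M-V/def2-TZVP gives -6.8 kcal/mol. In electronic energy the step is therefore downhill, not uphill. At ωB97M-V/def2-TZVP the median reaction energy for this step's class would be about -21 kcal/mol in place of -14.4 kcal/mol.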